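`Brc1ccc([C@H:2]([CH2:4][CH:8]=[CH2:6])[CH:1]=[CH2:7])cc1`

A bromophenyl ring sits on C2. The same carbon carries C1, the inner carbon of a vinyl group that ends in C7, and C4, a methylene carbon joined to the alkene C6-C8. C6 and C7 are both terminal methylene ends. The reaction as drawn is `Brc1ccc([C@H:2]([CH2:4][CH:8]=[CH2:6])[CH:1]=[CH2:7])cc1>>Brc1ccc(/[CH:2]=[CH:1]\[CH2:7][CH2:6][CH:8]=[CH2:4])cc1`. As drawn, from left to right, this step is a Cope rearrangement. In this step C4-C2 breaks and C6-C7 forms. C6-C8 drops to a single bond and C8-C4 rises to a double bond. C1-C7 drops to a single bond and C2-C1 rises to a double bond. The six atoms C2, C1, C7, C6, C8 and C4 make up the ring of reacting atoms, which has the chair shape at the transition state.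

The forecaster reasoned that the aryl group on C2 would stabilise partial radical or allylic character as C4-C2 stretched. It expected the breaking of C4-C2 to run ahead of the formation of C6-C7. The forecaster reasoned that the step would run downhill because the new C2-C1 double bond would stand in conjugation with the ring. The forecaster concluded that a downhill step through a cyclic transition state should pass it roughly midway, in a central position. The forecaster pictured one concerted stage through a single transition state. The aryl group at the breaking carbon was expected to lower the barrier of an unsubstituted diene. The placement of the ring in the chair was expected to raise it again in part.

Unless something else is named, an energy here is an electronic energy at B3LYP-D3(BJ)/def2-SVP in the gas phase and a barrier is counted from the minimum at the reactant end of the path. Throughout, by bond order is meant the Wiberg bond order in the IAO basis, by charge the IAO charge. The two bonds to watch along the path are C6-C7 and C4-C2. At 24% of the stretch of the path in which the bonds change, the electronic energy at B3LYP-D3(BJ)/def2-SVP in the gas phase is 22.6 kcal/mol above the minimum at the reactant end of the path, with C6-C7 at 2.44 Å (bond order 0.13), C4-C2 at 1.84 Å (0.77).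

Where does the transition state lie? The transition state is reached at 50% of the stretch of the path in which the bonds change. The blind forecast that the transition state would be central holds: at the transition state the two forming and breaking bonds stand, on average, at 48% of their change in bond order; under 40% counts as early and over 60% as late, so it is central; the per cent of the stretch measures something else, the place on the way.

For the height of the saddle, the calculation gives a barrier that comes to 38.4 kcal/mol in electronic energy above the minimum at the reactant end of the path at ωB97M-V/def2-TZVP//B3LYP-D3(BJ)/def2-SVP in the gas phase. The path's own energies yield a barrier that comes to 31.3 kcal/mol in electronic energy above the minimum at the reactant end of the path at B3LYP-D3(BJ)/def2-SVP in the gas phase. The blind forecast of 29.0 kcal/mol for the barrier in electronic energy above the minimum at the reactant end of the path at B3LYP-D3(BJ)/def2-SVP in the gas phase lies 2.3 kcal/mol under the calculated value.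

Do C4-C2 and C6-C7 change together or one after the other? C4-C2 reaches half of its change at 46% of the stretch of the path in which the bonds change; C6-C7 reaches half of its change at 56% of that stretch. The blind forecast that C4-C2 would change before C6-C7 along the path has the numbers leaning in its favour: they put C4-C2 ahead, though not by enough on every measure for a firm call. The forecast that the path would run in one stage holds: the path has a single stage.

Beyond the saddle, C6-C7 and C4-C2 remain the bonds in view. At 76% of the stretch of the path in which the bonds change, the electronic energy at B3LYP-D3(BJ)/def2-SVP in the gas phase is 21.8 kcal/mol above the minimum at the reactant end of the path, with C6-C7 at 1.86 Å (bond order 0.77), C4-C2 at 2.40 Å (0.14). The point at 76% of that stretch is not the path's end: its energy stands 25.6 kcal/mol above the minimum at the product end of the path. The step has a reaction energy of -3.8 kcal/mol in electronic energy between the minima at the two ends of the path at B3LYP-D3(BJ)/def2-SVP in the gas phase.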